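`CC(=O)c1ccc([C@@H:5]2[CH:2]=[CH:3][CH2:7][O:1][S@@:9]2=O)cc1`

C5 carries a benzene ring with an acetyl group para to it, and C5 is bonded to the ring sulfur S9. S9 also holds O1 and a second oxygen outside the ring. O1 leads to the methylene carbon C7, and C7 stands next to C3. C3 and C2 share a double bond, and C2 is joined to C5, so the six-membered ring runs C5, C2, C3, C7, O1, S9.

The step as drawn is `CC(=O)c1ccc([C@@H:5]2[CH:2]=[CH:3][CH2:7][O:1][S@@:9]2=O)cc1>>CC(=O)c1ccc(/[CH:5]=[CH:2]\[CH:3]=[CH2:7])cc1.O=[S:9]=[O:1]`.

As drawn, from left to right, this step is a retro-hetero-Diels-Alder loss of sulfur dioxide from a sultine to a diene.

Which bonds change? C5-S9 breaks and C7-O1 breaks. In the drawn diene, C5-C2 rises to a double bond, C3-C7 rises to a double bond and C2-C3 drops to a single bond. O1-S9 rises to a double bond in the sulfur dioxide that leaves.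

How high should the barrier be? The forecaster reasoned that the six-membered geometry would suit the step well. It thought that the C5-S9 bond would be weak. The forecaster expected both points to hold the barrier down.

What should the whole step cost? The forecaster pictured two weak sigma bonds traded for two strong pi systems. It concluded that the electronic energy should still be uphill, since the fragments would lose the two sigma bonds outright.

How high is the saddle point, then? The level is ωB97M-V/def2-TZVP//B3LYP-D3(BJ)/def2-SVP in the gas phase and the energies are given in electronic energy, unless something else is named; a barrier is counted from the reactant at its lowest located minimum. The transition state computed for this step is the exo one. The calculation arrives at a barrier of 31.7 kcal/mol in electronic energy above the reactant at its lowest located minimum at ωB97M-V/def2-TZVP//B3LYP-D3(BJ)/def2-SVP in the gas phase. The blind forecast of 24.0 kcal/mol for the barrier in electronic energy above the reactant at its lowest located minimum at ωB97M-V/def2-TZVP//B3LYP-D3(BJ)/def2-SVP in the gas phase came out 7.7 kcal/mol too low.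

What becomes of this number when the kind of energy changes? Zero-point energy is the vibrational energy that a molecule keeps in its lowest vibrational state. Including it leaves a barrier of 30.0 kcal/mol in electronic energy with zero-point energy above the reactant at its lowest located minimum at ωB97M-V/def2-TZVP//B3LYP-D3(BJ)/def2-SVP in the gas phase. Next stands a barrier of 30.1 kcal/mol in enthalpy above the reactant at its lowest located minimum at ωB97M-V/def2-TZVP//B3LYP-D3(BJ)/def2-SVP in the gas phase. Free energy comes after that, with a barrier of 30.2 kcal/mol in free energy (harmonic, 1 atm) above the reactant at its lowest located minimum at ωB97M-V/def2-TZVP//B3LYP-D3(BJ)/def2-SVP in the gas phase. The treatment of the low modes is the next choice, and it gives a barrier of 29.9 kcal/mol in free energy (low modes after Grimme, 1 atm) above the reactant at its lowest located minimum at ωB97M-V/def2-TZVP//B3LYP-D3(BJ)/def2-SVP in the gas phase. The standard state is the last choice, with a barrier of 30.2 kcal/mol in free energy (harmonic, 1 M) above the reactant at its lowest located minimum at ωB97M-V/def2-TZVP//B3LYP-D3(BJ)/def2-SVP in the gas phase and a barrier of 29.9 kcal/mol in free energy (low modes after Grimme, 1 M) above the reactant at its lowest located minimum at ωB97M-V/def2-TZVP//B3LYP-D3(BJ)/def2-SVP in the gas phase.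

Where does the step lead? The path closes with a 9.4 kcal/mol reaction energy in electronic energy between the minima at the two ends of the path at B3LYP-D3(BJ)/def2-SVP in the gas phase. The same two minima have a 7.5 kcal/mol reaction energy in electronic energy between the minima at the two ends of the path at ωB97M-V/def2-TZVP//B3LYP-D3(BJ)/def2-SVP in the gas phase. The separated molecules show an 8.7 kcal/mol reaction energy in electronic energy between the separate, relaxed molecules of the two sides at ωB97M-V/def2-TZVP//B3LYP-D3(BJ)/def2-SVP in the gas phase. The blind forecast of 8.0 kcal/mol for the reaction energy in electronic energy between the separate, relaxed molecules of the two sides at ωB97M-V/def2-TZVP//B3LYP-D3(BJ)/def2-SVP in the gas phase came out 0.7 kcal/mol too low, which counts as a hit.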